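`C[S:6]CC1OCCO1.C=CC[CH2:5][Cl:4]`

What sits on the reacting atoms? S6 carries a methyl group and a methylene joined to a ring, and C5 carries two hydrogens, the chlorine Cl4 and a further methylene that ends in a vinyl group. The ring on the sulfide has five members, two of them oxygens. As drawn, the step reads `C[S:6]CC1OCCO1.C=CC[CH2:5][Cl:4]>>C=CC[CH2:5][S@@+:6](C)CC1OCCO1.[Cl-:4]`. The step drawn here, read from left to right, is a bimolecular alkylation of a sulfide by an alkyl halide to a sulfonium salt. The new bond S6-C5 forms and C5-Cl4 breaks, and two neutral molecules end as a cation and a chloride anion.

What height should one look for, knowing only these structures? One would expect sulfur to attack the unbranched C5 from the side opposite the chloride. The forecaster judged the double bond too far from C5 to help. It expected C5 to behave like an ordinary primary chloride. The forecaster reasoned that the ring oxygens would lower the nucleophilicity of sulfur a little. The forecaster argued that making ions from neutral partners would weigh on the barrier even in a polar medium. For the reaction energy, the forecaster expected the continuum to stabilise the ion pair well. It reasoned that the new carbon-sulfur bond would be weaker than the carbon-chlorine bond lost. The forecaster concluded that the reaction would release a little energy.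

Before any height can be quoted, the terms have to be fixed: energies are given in electronic energy at ωB97M-V/def2-TZVP//B3LYP-D3(BJ)/ma-def2-SVP (with p functions on hydrogen) in a conductor-like polarizable continuum model of acetonitrile, unless something else is named, and a barrier is counted from the separated molecules; the geometries were optimised in that medium too. On those terms the calculation finds a barrier in electronic energy above the separated molecules at ωB97M-V/def2-TZVP//B3LYP-D3(BJ)/ma-def2-SVP (with p functions on hydrogen) in a conductor-like polarizable continuum model of acetonitrile that comes to 23.2 kcal/mol. On the height of the saddle point, the blind forecast of 25.0 kcal/mol for the barrier in electronic energy above the separated molecules at ωB97M-V/def2-TZVP//B3LYP-D3(BJ)/ma-def2-SVP (with p functions on hydrogen) in a conductor-like polarizable continuum model of acetonitrile lies 1.8 kcal/mol over the calculated value and counts as a hit.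

But what does a bare electronic energy leave out? The first thing to ask about is the zero-point energy, and with it comes a barrier in electronic energy with zero-point energy above the separated molecules at ωB97M-V/def2-TZVP//B3LYP-D3(BJ)/ma-def2-SVP (with p functions on hydrogen) in a conductor-like polarizable continuum model of acetonitrile that comes to 23.0 kcal/mol. The enthalpy of activation is the heat taken up at constant pressure in passing from the starting molecules to the saddle point. For this step the value is a barrier in enthalpy above the separated molecules at ωB97M-V/def2-TZVP//B3LYP-D3(BJ)/ma-def2-SVP (with p functions on hydrogen) in a conductor-like polarizable continuum model of acetonitrile that comes to 23.4 kcal/mol.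

Free energy is the next kind to examine. The harmonic treatment yields a barrier in free energy (harmonic, 1 atm) above the separated molecules at ωB97M-V/def2-TZVP//B3LYP-D3(BJ)/ma-def2-SVP (with p functions on hydrogen) in a conductor-like polarizable continuum model of acetonitrile that comes to 33.0 kcal/mol. Do the low modes matter? Treated after Grimme, they yield a barrier in free energy (low modes after Grimme, 1 atm) above the separated molecules at ωB97M-V/def2-TZVP//B3LYP-D3(BJ)/ma-def2-SVP (with p functions on hydrogen) in a conductor-like polarizable continuum model of acetonitrile that comes to 35.3 kcal/mol. And the standard state? The harmonic route then arrives at a barrier in free energy (harmonic, 1 M) above the separated molecules at ωB97M-V/def2-TZVP//B3LYP-D3(BJ)/ma-def2-SVP (with p functions on hydrogen) in a conductor-like polarizable continuum model of acetonitrile that comes to 31.1 kcal/mol, and the route after Grimme at a barrier in free energy (low modes after Grimme, 1 M) above the separated molecules at ωB97M-V/def2-TZVP//B3LYP-D3(BJ)/ma-def2-SVP (with p functions on hydrogen) in a conductor-like polarizable continuum model of acetonitrile that comes to 33.4 kcal/mol.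

From where should all this be counted? The two partners can also meet in a complex, and that minimum is a starting point of its own. Taken as the zero, it carries a barrier in electronic energy above the complex of the two partners at ωB97M-V/def2-TZVP//B3LYP-D3(BJ)/ma-def2-SVP (with p functions on hydrogen) in a conductor-like polarizable continuum model of acetonitrile that comes to 25.4 kcal/mol. The same zero in free energy carries a barrier in free energy (low modes after Grimme, 1 M) above the complex of the two partners at ωB97M-V/def2-TZVP//B3LYP-D3(BJ)/ma-def2-SVP (with p functions on hydrogen) in a conductor-like polarizable continuum model of acetonitrile that comes to 25.1 kcal/mol. How far apart do the two zeros lie? Counted from the complex of the two partners the barrier in electronic energy at B3LYP-D3(BJ)/ma-def2-SVP (with p functions on hydrogen) in a conductor-like polarizable continuum model of acetonitrile is 3.6 kcal/mol higher than counted from the separated molecules. The depth of the complex is no sharp number here: in a double-zeta basis close partners borrow each other's basis functions, and that lowers both the complex and the transition state by a few kcal/mol against the separated molecules.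

Where does the step lead? The path ends with a reaction energy in electronic energy between the minima at the two ends of the path at B3LYP-D3(BJ)/ma-def2-SVP (with p functions on hydrogen) in a conductor-like polarizable continuum model of acetonitrile that comes to -7.2 kcal/mol. The calculation also has a reaction energy in electronic energy between the minima at the two ends of the path at ωB97M-V/def2-TZVP//B3LYP-D3(BJ)/ma-def2-SVP (with p functions on hydrogen) in a conductor-like polarizable continuum model of acetonitrile that comes to -3.7 kcal/mol. The free molecules show a reaction energy in electronic energy between the separate, relaxed molecules of the two sides at ωB97M-V/def2-TZVP//B3LYP-D3(BJ)/ma-def2-SVP (with p functions on hydrogen) in a conductor-like polarizable continuum model of acetonitrile that comes to -0.1 kcal/mol. The blind forecast of -3.0 kcal/mol for the reaction energy in electronic energy between the separate, relaxed molecules of the two sides at ωB97M-V/def2-TZVP//B3LYP-D3(BJ)/ma-def2-SVP (with p functions on hydrogen) in a conductor-like polarizable continuum model of acetonitrile lies 2.9 kcal/mol under the calculated value.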